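`CCC(=O)/[C:1](=[CH:2]/[CH:8]=[CH2:6])[CH:9]=[CH2:4]`

One change separates the two structures: the group on C1 is propanoyl in one member and 4-acetylphenyl in the other. The propanoyl member runs as `CCC(=O)/[C:1](=[CH:2]/[CH:8]=[CH2:6])[CH:9]=[CH2:4]>>CCC(=O)[C:1]1=[CH:9][CH2:4][CH2:6][CH:8]=[CH:2]1`, and the 4-acetylphenyl member runs as `CC(=O)c1ccc(/[C:1](=[CH:2]/[CH:8]=[CH2:6])[CH:9]=[CH2:4])cc1>>CC(=O)c1ccc([C:1]2=[CH:9][CH2:4][CH2:6][CH:8]=[CH:2]2)cc1`.

Reading the propanoyl drawing: three double bonds alternate along a chain of six carbons, in the sequence C4, C9, C1, C2, C8, C6. The chain ends are C4 and C6, and C6-C4 forms. The product is drawn with a six-membered ring. C1-C9 rises to a double bond, and so does C8-C2. C2-C1, C6-C8 and C9-C4 each drop to a single bond.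

Where does the varied group sit? It stands on C1, and C1 is neither end of the new bond. C1 is joined to C9, and C9 carries C4, one end of the new bond. C2-C1 and C1-C9 both meet at C1, right under the group.

So the open questions are these. What does swapping the group do to the barrier? What happens at the new bond in each transition state? Where does each member end up?

Energies first: energies are given in electronic energy at ωB97M-V/def2-TZVP//B3LYP-D3(BJ)/def2-SVP in the gas phase and a barrier is counted from the reactant at its lowest located minimum, unless something else is named. For the barrier, going from the 4-acetylphenyl member to the propanoyl member lowers the barrier in electronic energy above the reactant at its lowest located minimum at ωB97M-V/def2-TZVP//B3LYP-D3(BJ)/def2-SVP in the gas phase by 3.4 kcal/mol, from 29.2 kcal/mol to 25.8 kcal/mol.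

Now the saddle points. The bond to ask about is C6-C4, along with the charges on its two end carbons. Here, by bond order is meant the Wiberg bond order in the IAO basis, by charge the IAO charge, at B3LYP-D3(BJ)/def2-SVP. Across the pair, the two members are about the same in the C6-C4 distance, the charge on C6 and the charge on C4, all at the transition state. And where does each saddle point stand between reactant and product? In the calculation, the transition state is central in both members.

Then the end of the step. In each product the group stays on C1, a ring atom joined by a double bond to C9. For these two products, the reaction energy in electronic energy between the reactant and the product, each at its lowest located minimum at ωB97M-V/def2-TZVP//B3LYP-D3(BJ)/def2-SVP in the gas phase for the 4-acetylphenyl member, -21.0 kcal/mol, is higher than that for the propanoyl member, -24.3 kcal/mol.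

And the two barriers from the method that supplied the geometries? For those, the barrier in electronic energy above the reactant at its lowest located minimum at B3LYP-D3(BJ)/def2-SVP in the gas phase for the propanoyl member, 23.8 kcal/mol, is lower than that for the 4-acetylphenyl member, 26.6 kcal/mol.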